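`FC(F)(F)[S@:3]([CH2:5][CH:2]=[CH2:6])=[O:8]>>FC(F)(F)[S:3][O:8][CH2:6][CH:2]=[CH2:5]`

`CC[S@@:3]([CH2:5][CH:2]=[CH2:6])=[O:8]>>CC[S:3][O:8][CH2:6][CH:2]=[CH2:5]`

Taken from left to right as drawn, each of the two reactions is a [2,3]-sigmatropic rearrangement of an allylic sulfoxide or selenoxide (the Mislow-Evans type).

Same in both reactions: the allyl chain and the bonds that change. Left-hand side of each: S3 is double-bonded to O8 and single-bonded to C5 of the chain, and the chain's alkene is the double bond between C2 and C6. Right-hand side of each: S3 is single-bonded to O8, and O8 holds the chain through C6, which gives a sulfur-oxygen-carbon link. New on the right: C6-O8 forms. Gone: C5-S3 breaks. In the same change, S3-O8 drops to a single bond, C6-C2 drops to a single bond, and C2-C5 rises to a double bond, with C5 as the new methylene end. The one changed group: the trifluoromethyl member has a trifluoromethyl group where the ethyl member has an ethyl group. On both sides of each reaction that group is attached directly to S3, an atom whose bonds change.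

Reactants and products keep the structures optimised at B3LYP-D3(BJ)/def2-SVP, at whichever level their energy is computed; right-hand side less left-hand side, taken between the reactant and the product, each at its lowest located minimum: that is either member's reaction energy; what is compared throughout is the electronic reaction energy in the gas phase; which member has the lower, that is the more negative, reaction energy is said only for differences above 1.0 kcal/mol.

At M06-2X/def2-TZVP the trifluoromethyl member shows a reaction energy of -6.3 kcal/mol, the ethyl member one of -0.4 kcal/mol; the trifluoromethyl member's reaction energy is the lower of the two, by 5.9 kcal/mol.

The trifluoromethyl member's reaction energy at ωB97M-V/def2-TZVP amounts to -4.5 kcal/mol, the ethyl member's to 1.6 kcal/mol: the trifluoromethyl member is lower in reaction energy by 6.1 kcal/mol.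

On paper, the ethyl member's reaction forwards and the trifluoromethyl member's backwards add up to an exchange, whose energy is the ethyl member's reaction energy less the trifluoromethyl member's.

From M06-2X/def2-TZVP to ωB97M-V/def2-TZVP, +1.8 kcal/mol is the shift of the trifluoromethyl member's reaction energy and +2.0 kcal/mol that of the ethyl member's; with its sign, the difference is +5.9 kcal/mol before and +6.1 kcal/mol after the change, 0.2 kcal/mol apart.

For 155 counted pairs from 130 reactions of the class, signs aside, the median is 1.7 kcal/mol for a reaction energy's shift and 0.3 kcal/mol for a difference's change, and 0.5 kcal/mol bounds the change in eight pairs out of ten; ranking is possible at M06-2X/def2-TZVP for 96 pairs: at ωB97M-V/def2-TZVP the ranking comes out the same in 83, opposite in none, too close to call in 13; this pair was itself counted for the class.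

For one more pair from the class, take the difference as it stands at M06-2X/def2-TZVP and use that value at ωB97M-V/def2-TZVP: eight pairs out of ten stay within 0.5 kcal/mol; in 83 of the 96 ranked pairs the lower member stays the same; single reaction energies are shifted at least twice as much, 1.7 kcal/mol against 0.3 kcal/mol in the median; the accuracy of either level is not what these counts test.

The rule, applied to this pair, misses by 0.2 kcal/mol, within the 0.5 kcal/mol allowed; the trifluoromethyl member stays the lower member, at M06-2X/def2-TZVP and at ωB97M-V/def2-TZVP.

How often such an estimate holds was counted on some computed cases of the class; for further cases it may hold less often.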